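Which groups sit on the reacting atoms? In `N[C:3](O)=[O:6]`, C3 bears an amino group and a hydroxyl group beside its double bond to O6. In `C[CH:4](C)[OH:7]`, C4 bears two methyl groups and a hydrogen beside its single bond to O7, and O7 carries a hydrogen of its own. The two molecules are carbamic acid and isopropyl alcohol, and the drawn product is `C[CH:4](C)[O:6][C:3](N)(O)[OH:7]`.

In this step two carbon-oxygen bonds form, a carbon-oxygen bond breaks and a carbon-oxygen double bond becomes a single bond; the steps of its class, steps that start from two molecules, taken from a public data set and computed anew, all share this pattern of bonds between the same elements. For the class it counts which bonds change and which of them share an atom, nothing else in the molecules; no member has more than 10 non-hydrogen atoms.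

What becomes of the oxygen of the alcohol? C4-O7 breaks and O7-C3 forms, handing O7 from the secondary carbon to the carbon of the acid.

What becomes of the doubly bound oxygen? C3-O6 drops to a single bond and C4-O6 forms, and O6 ends up between C3 and C4.

Which atoms take part at the saddle point? C3, O6, C4 and O7 form a ring of four atoms there.

What is new in the product? C3 now bears four single bonds: to the amino group, to two hydroxyl groups, one of them O7, and to O6, which carries the isopropyl group.

The geometries come from B3LYP-D3(BJ)/def2-SVP; the barriers, electronic energies in the gas phase, count from the separated molecules.

81.2 kcal/mol at M06-2X/def2-TZVP, 77.5 kcal/mol at ωB97M-V/def2-TZVP: this step's barrier moves by -3.7 kcal/mol between the two. That move has a median of -2.1 kcal/mol in its class (102 steps computed alike) and runs from -3.4 kcal/mol to -1.1 kcal/mol in eight of ten: this step lies under the lower end of that span.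

Add the class's median to a barrier at M06-2X/def2-TZVP: in eight of ten or more of these steps the sum lay within 1.3 kcal/mol of the barrier at ωB97M-V/def2-TZVP; on a next step of the class allow for as much. With nothing added this step's barriers at M06-2X/def2-TZVP and at ωB97M-V/def2-TZVP lie 3.7 kcal/mol apart; with the median added the sum reads 79.1 kcal/mol and misses by 1.6 kcal/mol: outside the allowance. This step is one of the 102 steps counted.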